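The forecaster saw only the drawn structures, the list of bonds that change, the level of theory and the medium; no energy, no length and no bond order of the calculation was available to it. The reactant `C[N:4]1C[C:9](O)=[N:3][C:2]1=O` is a ring of five atoms. In it the methyl-bearing nitrogen N4 is bonded to the carbonyl carbon C2, and through a methylene group it is linked to C9, which carries the hydroxyl group and is drawn with a double bond to N3. N3 in turn is bonded to C2. In the product `C[N:4]1C[C@@:9]1(O)[N:3]=[C:2]=O` N4 sits with the methylene carbon and C9 in a ring of three atoms, and the chain of N3, C2 and the oxygen hangs from C9 as an isocyanate group. Reading one structure against the other, N4-C9 forms and N4-C2 breaks. C9-N3 drops to a single bond and C2-N3 rises to a double bond. The four labelled atoms N4, C2, N3 and C9 make up the ring of four atoms in which all of this happens.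

From these structures the forecaster reasoned that nitrogen shifts across the carbon-nitrogen double bond in a four-centre process. It reasoned that the saddle point would have to stretch one bond of N4 while pulling the other contact toward a bonding distance. The forecaster argued that the bond to be broken is an amide bond inside a conjugated ring, so that breaking it should cost the delocalisation. The forecaster thought that the three-membered ring of the product would be costly to build and that the isocyanate group would pay back only part of this. From this costly product the forecaster inferred that the transition state should lie late and look like the product. The new bond of N4 was therefore expected to be already quite short there, and the breaking bond was expected to be considerably elongated. For the barrier the forecaster reasoned that a four-centre shift would force the lone pair of nitrogen into poor alignment with the pi system and should be expensive for that reason. It thought that the lost amide delocalisation would push the cost further up.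

The geometry comes before the energy. In the optimised reactant the amide bond appears as N4-C2 measuring 1.39 Å at the reactant end of the path, and the bond of the small ring ends as N4-C9 measuring 1.44 Å at the product end of the path. Between these two ends, the saddle point has N4-C9 measuring 1.69 Å at the transition state. On this forming bond, the forecast of 1.70 Å for N4-C9 is 0.01 Å longer than the calculated value and counts as a hit. The other bond of nitrogen is found as N4-C2 measuring 1.74 Å. The forecast of 2.00 Å for N4-C2 is 0.26 Å longer than the calculated value.

The next question is how far the bonding has changed at these distances. Here charges are IAO charges and bond orders are Wiberg bond orders in the IAO basis, at B3LYP-D3(BJ)/def2-SVP. The two bonds of nitrogen appear as N4-C9 with a bond order of 0.59 at the transition state and N4-C2 with a bond order of 0.56. The two bonds of N3 accompany them as C9-N3 with a bond order of 1.08 and C2-N3 with a bond order of 1.44. Expressed as progress, N4-C9 has made 63% of its change in bond order, and N4-C2 has made 51% of its change in bond order. On average the two forming and breaking bonds stand at 57% of their change in bond order. Along the path N4-C9 and N4-C2 change together, and the computed path carries a synchronicity of 0.90 at the transition state. As to the place of the saddle point on the path, the blind forecast that the transition state would be late does not hold: the transition state is central.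

What remains is the height of this saddle point. For what follows, energies are given in electronic energy at M06-2X/def2-TZVP//B3LYP-D3(BJ)/def2-SVP in the gas phase, unless something else is named, and a barrier is counted from the minimum at the reactant end of the path. The product minimum is reached with a reaction energy in electronic energy between the minima at the two ends of the path at M06-2X/def2-TZVP//B3LYP-D3(BJ)/def2-SVP in the gas phase that comes to 38.8 kcal/mol. The calculation gives a barrier in electronic energy above the minimum at the reactant end of the path at ωB97M-V/def2-TZVP//B3LYP-D3(BJ)/def2-SVP in the gas phase that comes to 66.1 kcal/mol. The four-membered saddle point stands at a barrier in electronic energy above the minimum at the reactant end of the path at M06-2X/def2-TZVP//B3LYP-D3(BJ)/def2-SVP in the gas phase that comes to 66.0 kcal/mol. Against that value, the blind forecast of 52.0 kcal/mol for the barrier in electronic energy above the minimum at the reactant end of the path at M06-2X/def2-TZVP//B3LYP-D3(BJ)/def2-SVP in the gas phase lies 14.0 kcal/mol under the calculated value.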